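Start with the groups at the reacting atoms, read straight off the reaction as drawn: `COC(=O)[C:3](C#N)=[N+:5]=[N-:4].C[C:2]#[C:8]C#N>>COC(=O)[C@@:3]1(C#N)[N:5]=[N:4][C:8](C#N)=[C:2]1C`. The step drawn here, read from left to right, is a 1,3-dipolar cycloaddition of a diazo compound to an alkyne. What sits on C3 in the diazo compound? A methyl ester group and a cyano group, both bonded directly to this carbon, and it carries no hydrogen. C3 is double-bonded to N5, N5 is double-bonded to the end nitrogen N4, and the formal charges lie on these two nitrogens: plus on N5, minus on N4. Now the alkyne. Its triple bond joins C2 and C8, and each of these carbons carries one group: C2 a methyl group, C8 a cyano group. You can count a cyano group on each molecule, on C3 in the one and on C8 in the other.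

Which bonds change? Two bonds form. C3-C2 joins the diazo carbon to the alkyne carbon with the methyl group, and N4-C8 joins the end nitrogen to the alkyne carbon with the cyano group. C3-N5 drops to a single bond. C2-C8 drops from a triple bond to a double bond. The link between N5 and N4 is drawn double on both sides of the arrow. Does anything leave? No: all the atoms of both molecules end up in the one product.

What is new in that product? A five-membered ring of C3, N5, N4, C8 and C2, with no formal charge on either nitrogen. C3 now bears four different neighbours, the ester group, the cyano group, N5 and C2, and the drawing gives it a defined configuration.

Geometries from B3LYP-D3(BJ)/def2-SVP; on them electronic energies in the gas phase, barriers from the separated molecules. The barrier of this step: 24.9 kcal/mol at M06-2X/def2-TZVP; 22.5 kcal/mol at ωB97M-V/def2-TZVP; the move, -2.4 kcal/mol. Eight of ten of the 226 steps of its class computed alike show a move between -2.4 kcal/mol and -1.4 kcal/mol, with a median of -1.9 kcal/mol: this step lies at the lower edge of that span. The barrier at M06-2X/def2-TZVP with the class's median added came within 0.5 kcal/mol of the barrier at ωB97M-V/def2-TZVP in eight of ten or more of these steps: allow for as much on a next step of the class. For this step the sum is 23.0 kcal/mol and the barrier at ωB97M-V/def2-TZVP 22.5 kcal/mol: 0.5 kcal/mol apart, within the allowance.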